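The bonds to be made in `N#CC[N:8]=[N+:1]=[N-:5].Br[C:9]#[CH:3]>>N#CC[n:8]1[n:1][n:5][c:9](Br)[cH:3]1` are N8-C3 and N5-C9, and the bonds that stay in place while their order changes are N1-N8, N1-N5 and C3-C9. As drawn, from left to right, this step is a 1,3-dipolar cycloaddition of an azide to an alkyne.

The azide, `N#CC[N:8]=[N+:1]=[N-:5]`, is a chain of three nitrogen atoms. N8 is the end of the chain that carries a substituent, the cyanomethyl group: a methylene carbon joined to a cyano group. N1 stands in the middle of the chain, carries the formal positive charge and has a double bond as drawn to each neighbour. N5 is the other end of the chain, carries the formal negative charge and bears no substituent. The methylene carbon and the cyano group take no part in the bond changes, and the carbon-nitrogen triple bond is drawn alike on both sides.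

The alkyne, `[CH:3]#[C:9]Br`, has two carbon atoms joined by a triple bond. C9 carries the bromine atom and C3 carries the hydrogen atom, and both of these substituents stay where they are. Each new bond joins one end of the azide chain to one alkyne carbon: the substituted end N8 meets the hydrogen-bearing C3, and the bare end N5 meets the bromine-bearing C9.

What is new in the product, `N#CC[n:8]1[cH:3][c:9](Br)[n:5][n:1]1`, is a five-membered ring of three nitrogen atoms and two carbon atoms, closed by N8-C3 and N5-C9. N1-N8 and N1-N5, double bonds in the azide, and C3-C9, a triple bond in the alkyne, are all aromatic ring bonds in it, and the formal charges of the azide are absent.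

Geometries from B3LYP-D3(BJ)/def2-SVP; on them electronic energies in the gas phase, barriers from the separated molecules. -2.7 kcal/mol: by so much this step's barrier moves from M06-2X/def2-TZVP, 23.0 kcal/mol, to ωB97M-V/def2-TZVP, 20.3 kcal/mol. In its class, 131 steps computed alike, the same change comes to -2.7 kcal/mol in the median and to between -3.2 kcal/mol and -2.3 kcal/mol in eight of ten: this step lies inside that span. A next step of this class computed alike: its barrier at M06-2X/def2-TZVP plus the class's median, give or take 0.5 kcal/mol, is what to expect at ωB97M-V/def2-TZVP: it held in eight of ten or more of these steps. For this step the sum is 20.3 kcal/mol and the barrier at ωB97M-V/def2-TZVP 20.3 kcal/mol: 0.0 kcal/mol apart, within the allowance; without the median added the miss is 2.7 kcal/mol; this step is itself among the 131 steps counted.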